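Here is the reaction in front of you: `C1CC[CH:8]=[N+:9]([O-:7])C1.C[N:3]=[CH2:1]>>C[N:3]1[O:7][N:9]2CCCC[C@@H:8]2[CH2:1]1`. Which bonds have to be made, and which broken? C8-C1 and O7-N3 form, while C8-N9 and C1-N3 each drops to a single bond. The step drawn here, read from left to right, is a 1,3-dipolar cycloaddition of a nitrone to an imine. This way round is one of two ways in which these two partners could add; calculation alone does not settle which way such partners take in an experiment. What are you looking at on the left? The nitrone `C1CC[CH:8]=[N+:9]([O-:7])C1` is a six-membered ring of N9 and five carbons. C8 carries one hydrogen and one ring carbon besides its double bond to N9. N9 carries the formal positive charge, and O7, bonded to N9 alone, the formal negative charge. Its partner, the imine `C[N:3]=[CH2:1]`, has a methyl group on N3, and C1 is a methylene end with two hydrogens. And on the right? The product `C[N:3]1[O:7][N:9]2CCCC[C@@H:8]2[CH2:1]1` has a new five-membered ring of C1, C8, N9, O7 and N3, which shares the C8-N9 bond with the six-membered ring. The formal charges are gone, C8 is now a stereocentre bearing C1 and one hydrogen, O7 bridges N9 and N3, and N3 bears O7, C1 and the methyl group. Counted from the separated molecules: electronic energies, gas phase, geometries from B3LYP-D3(BJ)/def2-SVP throughout. From B3LYP-D3(BJ)/def2-SVP to ωB97M-V/def2-TZVP this step's barrier goes from 11.7 kcal/mol to 17.9 kcal/mol: by +6.2 kcal/mol. Computed alike, 65 steps of its class show a median move of +3.3 kcal/mol; eight of ten are found in the span from +2.1 kcal/mol to +4.5 kcal/mol: this step lies over the upper end of that span. Take what B3LYP-D3(BJ)/def2-SVP gives for the barrier of a next step computed alike, add the class's median, and the result estimates the ωB97M-V/def2-TZVP barrier within an allowance of 1.2 kcal/mol: no fewer than eight of ten counted steps lay within the allowance. With no median added, this step's two barriers, 11.7 kcal/mol and 17.9 kcal/mol, are 6.2 kcal/mol apart; the class's median added gives a sum of 15.0 kcal/mol, 2.9 kcal/mol away: outside the allowance. This step does not belong to the 65 steps counted.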